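What does this ring give up, and which bonds change between which atoms?

Look at the drawing, where the reacting sulfur carries two oxygens and stands between two methylene carbons: `O=[S:7]1(=O)[CH2:3][CH:8]=[CH:4][CH:10]=[C:9](Cl)[CH2:6]1>>O=[S:7]=O.Cl[C:9](/[CH:10]=[CH:4]\[CH:8]=[CH2:3])=[CH2:6]`. The step drawn here, read from left to right, is a cheletropic loss of sulfur dioxide from a 2,7-dihydrothiepine 1,1-dioxide to a hexa-1,3,5-triene whose middle double bond is cis along the chain.

The reactant is a ring of seven members with two carbon-carbon double bonds in it, and sulfur is its one atom other than carbon. C3 and C6 are the two methylene carbons bonded to S7. The other neighbour of C3 is C8, a doubly bonded carbon bearing one hydrogen. The other neighbour of C6 is C9, which carries the chlorine and is doubly bonded to C10. C8 is doubly bonded to C4. One product is sulfur dioxide, made up of S7 and its two oxygens; the other is a chlorinated open chain. Two bonds break: C3-S7 and C6-S7. C3-C8 rises to a double bond, C4-C10 rises to a double bond, and C9-C6 rises to a double bond. C8-C4 drops to a single bond, and C10-C9 drops to a single bond. C3 and C6 are the two methylene ends of the chain, and the chlorine stands on the inner carbon C9.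

The structures are the gas-phase ones throughout, and a solvent model is laid on them in single-point calculations; the barriers told here are electronic energies, all at B3LYP-D3(BJ)/def2-SVP; each barrier stands above the reactant at its lowest located minimum. From the gas phase to a conductor-like polarizable continuum model of toluene this step's barrier goes from 19.6 kcal/mol to 20.2 kcal/mol, a shift of +0.6 kcal/mol with the change of medium. Across the 137 steps counted in this class, this change of medium moves the barrier by +0.6 kcal/mol in the median; +0.1 kcal/mol to +0.8 kcal/mol covers eight of ten steps; this step belongs to those counted and lies within that span. Turning to a further step of this class, its barrier in the gas phase plus 0.6 kcal/mol stands for the one in the conductor-like model of toluene; the margin on that is 0.5 kcal/mol, the span's greatest distance from the median; that margin is on the change of medium alone; with 0.5 kcal/mol of margin on 0.6 kcal/mol, eight cases of ten share the sign of the shift, while its size runs from +0.1 kcal/mol to +0.8 kcal/mol. For the step at hand, 19.6 kcal/mol plus 0.6 kcal/mol gives 20.2 kcal/mol, the very value computed in the conductor-like model of toluene, to the tenth; the barrier in the gas phase, left as it is, lies 0.6 kcal/mol from the value computed in the conductor-like model of toluene. B3LYP-D3(BJ)/def2-SVP puts this step's gas-phase barrier too low: on the same geometries ωB97M-V/def2-TZVP gives 36.2 kcal/mol.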